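How far along its path does the saddle point of this step lie, and where does that place the step among its like?

Start at the reactant end of the path, where every bond is still as drawn on the left of the reaction: `O=c1o[cH:6][cH:3][cH:2][c:7]1F.Br[C:1]#[CH:8]>>O=C1O[C@@H:6]2[CH:3]=[CH:2][C@@:7]1(F)[CH:8]=[C:1]2Br`. The step drawn here, read from left to right, is a Diels-Alder reaction of a 2-pyrone with an alkyne.

The pyrone is a ring of six atoms, one oxygen and five carbons, and one of those carbons is a carbonyl carbon standing next to the ring oxygen. Going round the ring from the oxygen, the atoms are C6, C3, C2, C7 and the carbonyl carbon. The four labelled carbons are the diene unit of the ring, with C6 and C7 at its ends. C6 carries a hydrogen and is bonded to the ring oxygen. C7 carries the fluorine and is bonded to the carbonyl carbon. C3 and C2 each carry a hydrogen. The alkyne is a chain of two carbons joined by the triple bond C8-C1: C1 carries the bromine and C8 carries a hydrogen.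

Two bonds form, C7-C8 and C6-C1. The carbon with the fluorine thus meets the alkyne carbon with the hydrogen, and the carbon next to the ring oxygen meets the alkyne carbon with the bromine. No bond is drawn as breaking. Inside the old ring, C7-C2 drops to a single bond, C3-C6 drops to a single bond, and C2-C3 rises to a double bond. In the old alkyne, C8-C1 drops to a double bond.

The product is bridged. C6 now carries its hydrogen, the ring oxygen, C3 and C1, and C7 carries the fluorine, the carbonyl carbon, C2 and C8. Three bridges of two atoms each join C6 and C7: the ring oxygen with the carbonyl carbon, C3 with C2, and C1 with C8. The bromine stays on C1, in the new double bond, and the fluorine stays on C7, at the bridgehead.

Counted from the complex of the two partners, the energies are electronic, at B3LYP-D3(BJ)/def2-SVP in the gas phase; how far a bond has come is measured by the share made of its change in Wiberg bond order from end to end of the path. 22.5 kcal/mol is the barrier, -36.8 kcal/mol the reaction energy. The saddle point has C7-C8 at 2.27 Å (bond order 0.28) and C6-C1 at 2.23 Å (bond order 0.32). The 375 steps of its class, computed alike, have a median of 33% for how far the two forming bonds have come at the saddle point, and eight of ten lie between 31% and 34%; here it is 31% on the mean: this step lies at the lower edge of that span, within a point of its end. Halved at the median of their reaction energies, -32.2 kcal/mol, these steps show a median of 32% at the saddle points of the more downhill half and of 34% in the other half: in this class the bonds have come less far at the saddle points of the more downhill steps; this step is of the more downhill half. Taken class by class, 167 classes computed alike: the classes' saddle points lie at a median of 26% in the third with the most downhill median reaction energies (-107.9 kcal/mol to -35.0 kcal/mol), 39% in the middle third, 51% in the third at the uphill end (-7.8 kcal/mol to +38.4 kcal/mol); this step's class, at -32.2 kcal/mol, belongs to the middle third; for related steps textbooks know this direction, the more downhill the earlier the saddle point, as the Hammond postulate. A next step of this step's class has 2 points to allow for around the class's median: eight of ten or more of its steps keep within that; less far the more downhill that next step is.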